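`CC(C)C[C:2](=O)[O:1]/[C:9](C)=[N:3]/C>>CC(C)C[C:2](=O)[N:3](C)[C:9](C)=[O:1]`

`COc1ccc([C:2](=O)[O:1]/[C:9](C)=[N:3]/C)cc1>>COc1ccc([C:2](=O)[N:3](C)[C:9](C)=[O:1])cc1`

One class holds both reactions shown: taken from left to right as drawn, either one is a Mumm rearrangement.

The isobutyl member and the 4-methoxyphenyl member have one reacting core in common, with the same labelled atoms O1, C2, N3 and C9. On the left-hand side of each reaction stands one molecule in which O1 links the carbonyl carbon C2 to C9; C9 bears a methyl group and a double bond to N3, and N3 bears a methyl group of its own. On the right-hand side stands one molecule in which N3 is the link, bonded to both C2 and C9, and C9 is a carbonyl carbon with O1 as its oxygen. Between the two sides the N3-C2 bond forms and the O1-C2 bond breaks. C9-O1 rises to a double bond, and C9-N3 drops to a single bond. The one group that is changed is the substituent on C2: an isobutyl group in the isobutyl member, a 4-methoxyphenyl group in the 4-methoxyphenyl member. On both sides of each reaction that group is attached directly to C2, an atom whose bonds change. The isobutyl group is joined to C2 through its methylene carbon, the 4-methoxyphenyl group through a ring carbon, with the methoxy group para to that carbon.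

The four numbers rest on the structures optimised at B3LYP-D3(BJ)/def2-SVP, on which the harmonic frequencies are computed at the same level; either member's reaction energy is a difference between the reactant and the product, each at its lowest located minimum: right-hand side less left-hand side; which member has the lower, that is the more negative, reaction energy is said only for differences above 1.0 kcal/mol; the level B3LYP-D3(BJ)/def2-SVP and the gas phase are common to the four reaction energies; the conditions behind a free energy are an ideal gas at 1 atm for each molecule, and 298.15 K. For the reaction energy in electronic energy the calculation returns -18.5 kcal/mol for the isobutyl member and -15.8 kcal/mol for the 4-methoxyphenyl member; the two differ by 2.7 kcal/mol, with the isobutyl member the lower. In free energy the isobutyl member shows a reaction energy of -16.6 kcal/mol, the 4-methoxyphenyl member one of -14.0 kcal/mol; the two differ by 2.6 kcal/mol, with the isobutyl member the lower. The difference, the 4-methoxyphenyl member's reaction energy less the isobutyl member's, is what a formal exchange would cost or give: the 4-methoxyphenyl member's reaction forwards together with the isobutyl member's backwards. From electronic energy to free energy, +1.9 kcal/mol is the shift of the isobutyl member's reaction energy and +1.8 kcal/mol that of the 4-methoxyphenyl member's: the difference goes from +2.7 kcal/mol to +2.6 kcal/mol, a change of 0.1 kcal/mol. For 136 pairs from 109 reactions of the class, this change of the kind of energy shifts a reaction energy by 1.6 kcal/mol and the difference within a pair by 0.6 kcal/mol, median sizes; in eight pairs out of ten the difference changes by at most 1.0 kcal/mol; a lower member is named in electronic energy in 96 pairs; in free energy that member stays lower in 91, gives way in none, and the call is too close in 5; that count includes this pair. Looking ahead to the next pair of this class, no correction is applied: the difference in electronic energy is taken over in free energy, and eight times out of ten that misses by 1.0 kcal/mol or less; in 91 of the 96 ranked pairs the lower member stays the same; for a single reaction energy the median shift is 1.6 kcal/mol, two times the difference's 0.6 kcal/mol or more; the accuracy of the harmonic treatment is not what these counts test. The rule, applied to this pair, misses by 0.1 kcal/mol, within the 1.0 kcal/mol allowed; the ranking is the same both times: the isobutyl member lies lower in electronic energy and in free energy.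

How often such an estimate holds was counted on some computed cases of the class; for further cases it may hold less often.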